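`[Rh+2:1]<-1<-2<-3<-4(<-[n:2]5c(-c6[nH]nc(-c7ccc(O)cc7)[cH:4]6)ccc(-c6ccc(cc6)O)c5)(<-[cH]5[cH]1[cH]4[cH-]3[cH]25)[O:5]C(C)=[O:3]`

We begin with the organic partner, a pyridine held on rhodium through N2. The ring carbon beside N2 carries a pyrazole, whose C4 is still bonded to H4, and a hydroxyphenyl ring hangs from each of the two heterocycles. Let us put the whole step on the board:

`[Rh+2:1]<-1<-2<-3<-4(<-[n:2]5c(-c6[nH]nc(-c7ccc(O)cc7)[cH:4]6)ccc(-c6ccc(cc6)O)c5)(<-[cH]5[cH]1[cH]4[cH-]3[cH]25)[O:5]C(C)=[O:3]>>[Rh+2:1]<-1<-2<-3<-45(<-[O:5]=C([OH:3])C)(<-[cH]6[cH-]4[cH]3[cH]1[cH]26)<-[n:2]1c(-c2[c:4]5c(n[nH]2)-c2ccc(cc2)O)ccc(c1)-c1ccc(O)cc1`

As drawn, the step is a metalation of an aromatic carbon by rhodium, with the proton passed to a bound carboxylate. As drawn, Rh1-C4 and H4-O3 form, and C4-H4 breaks. Both energies and geometries are those of a neural network potential named OrbMol v2. The ligands of Rh1 at the start include cyclopentadienyl and acetate. We see O5 tying the acetate to Rh1, and O3 as its carbonyl oxygen. It is not drawn, but at the start C4 is in contact with Rh1. Closing Rh1-C4 builds a five-membered ring from Rh1, N2, the pyridine carbon, the pyrazole carbon that joins the two heterocycles, and C4. The system holds a single positive charge overall, and the counterion was left out.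

The forecaster saw the structures, the kind of step and a remark on the starting form, and no number. It took the metal for quite electrophilic, a cationic rhodium on a bare ring with no methyl groups to donate electrons, and it saw N2 anchoring the substrate and placing C4 for closure to a metallacycle with little strain. With O3 free beside H4 and the chelate already opened, it judged the main cost paid before the start. It counted the electron-rich pyrazole carbon as a further help, leaving mostly the twist of the biaryl link and the stretch of C4-H4 to pay for, and it settled on a modest barrier. For the end it pictured a strong bond from the metal to carbon with the acid held through O5, the lost ion pairing offset by that new bond, and it called the step slightly downhill. It placed the saddle point late in metal-carbon bonding, with Rh1-C4 almost formed and the proton roughly shared.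

Now we turn to the calculation, energies before bonds. OrbMol v2 was fitted to ωB97M-V/def2-TZVPD, and a small network taught at this level on similar steps corrected the electronic energies. The barrier is counted from the form with a free carboxylate arm, not from the chelate. Barriers count from the starting minimum, as gas-phase electronic energy. We read a climb of 8.9 kcal/mol to the saddle point. The path began from a single initial conformer. For the barrier the guess was 9.0 kcal/mol, 0.1 kcal/mol too high. The step ends 4.9 kcal/mol below its start, which leaves 13.8 kcal/mol for the reverse step. For the end minus the start the forecast was -3.0 kcal/mol, 1.9 kcal/mol too high. Zero-point energy is left out of the electronic energies, and a hydrogen moves in this step.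

How far has the metal come along the path? Rh1-C4 goes from 2.36 Å through 2.13 Å at the top to 2.02 Å. The guess of 2.17 Å for Rh1-C4 at the saddle came out 0.04 Å too long. And where is the proton in flight? At the outset C4-H4 is 1.08 Å, at the top 1.31 Å. The guess of 1.31 Å for C4-H4 in the transition state met the computed value. At the top H4-O3 is 1.31 Å, at the finish 0.99 Å. We sketch the frame around these atoms as well: the angle C4-H4-O3 is 176° at the top, and the angle O5-Rh1-C4 measures 97° at the top. The angle N2-Rh1-C4 is 79° at the top and 78° at the finish. What happens to the oxygen on the metal? Rh1-O5 is 2.03 Å at the outset, 2.08 Å at the top and 2.14 Å at the finish. At the finish we have acetic acid on Rh1 through O5, the former H4 on O3, and the pyrazole carbon C4 on the metal beside N2. Our board ends at that minimum. The earlier and later steps of the cycle were left out.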